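On the left of `CCC(=O)[N:1]=[S@@:6](C)[CH2:4][CH:5]=[C:3](C)C>>CCC(=O)[N:1]([S:6]C)[C:3](C)(C)[CH:5]=[CH2:4]`, N1 bears a propanoyl group through its carbonyl carbon and is doubly bonded to S6. S6 carries a methyl group and the chain that starts at C4. C4 is a methylene carbon bonded to C5, C5 bears one hydrogen and is doubly bonded to C3, and C3 carries two methyl groups. The step drawn here, read from left to right, is a [2,3] rearrangement of an allyl sulfilimine to an N-allyl sulfenamide.

What stands on the right? N1 has three neighbours there: the carbonyl carbon of the propanoyl group, S6 and C3. S6 has two neighbours, N1 and its methyl carbon. C3 has four: two methyl carbons, N1 and C5. C5 and C4 make up a vinyl group, with C4 as its methylene end.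

Which bonds are new and which are gone? C3-N1 is the new bond, and it joins N1 to the end of the chain that was not bonded to S6. C4-S6 is lost. C5-C4 rises to a double bond, and C3-C5 drops to a single bond. The nitrogen-sulfur bond is drawn double on the left and single on the right.

What does the drawing mark at sulfur? S6 has a stereo mark in the reactant and none in the product.

A reaction energy is the difference between the reactant and the product, each at its lowest located minimum; both levels are run on one set of geometries, from B3LYP-D3(BJ)/def2-SVP; all energies are electronic energies in the gas phase. The reaction energy of this step is -17.2 kcal/mol at B3LYP-D3(BJ)/def2-SVP, -11.5 kcal/mol at ωB97M-V/def2-TZVP: a shift of +5.7 kcal/mol. Among the 70 steps counted for this class, the median shift is +6.8 kcal/mol and eight of ten fall between +5.8 kcal/mol and +8.2 kcal/mol; this step, one of those counted, lies under that span. For a further step in this class, the estimate of the reaction energy at ωB97M-V/def2-TZVP is the value at B3LYP-D3(BJ)/def2-SVP plus 6.8 kcal/mol, usually to within 1.4 kcal/mol, that span's farthest reach from its median; the margin tells how well the one level can stand in for the other in this class, not how accurate either is. This step by the rule: -17.2 kcal/mol plus 6.8 kcal/mol comes to -10.4 kcal/mol; the calculation at ωB97M-V/def2-TZVP has -11.5 kcal/mol; the two values lie 1.1 kcal/mol apart, inside the margin; if the 6.8 kcal/mol is left out, the gap comes to 5.7 kcal/mol; a step beyond the span's end nearer the median can still lie inside the margin, which is the span's longer side.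

How often such an estimate holds was counted on some computed cases of the class; for further cases it may hold less often.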